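Let us start with what sits on the reacting atoms. In `Br[C:7]#[N+:1][O-:6]` the carbon C7 carries a bromine and is joined to N1, which bears a formal positive charge, and N1 is joined to O6, which bears the negative one. In `CO[C:4]1=[CH:3]CCCC1=O` the ring carbon C4 carries a methoxy group and stands next to the ketone carbon, while C3 carries a hydrogen and a ring methylene. To reach `CO[C@:4]12C(=O)CCC[C@H:3]1[O:6][N:1]=[C:7]2Br`, C7-C4 forms and O6-C3 forms, so a new five-membered ring is fused onto the six-membered one.

How high is the climb? The forecaster reasoned that additions of this kind to plain alkenes cost little from the separated molecules. It thought that building a carbon with four non-hydrogen neighbours at C4 should push the cost up, and that an alkene inside a ring would react less readily than a terminal one. For the reaction energy the forecaster argued that two pi bonds would be traded for two sigma bonds and that the formal charge separation would vanish. It reasoned that the conjugation lost on the alkene side should take something back from the energy released.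

Now we need a convention: barriers are counted from the separated molecules; unless something else is named they are given in electronic energy, in the gas phase, at ωB97M-V/def2-TZVP//B3LYP-D3(BJ)/def2-SVP. On the board we write a barrier in electronic energy above the separated molecules at ωB97M-V/def2-TZVP//B3LYP-D3(BJ)/def2-SVP in the gas phase that comes to 12.2 kcal/mol. As to that height, the blind forecast of 13.0 kcal/mol for the barrier in electronic energy above the separated molecules at ωB97M-V/def2-TZVP//B3LYP-D3(BJ)/def2-SVP in the gas phase lies 0.8 kcal/mol over the calculated value and counts as a hit. The blind forecast of -42.0 kcal/mol for the reaction energy in electronic energy between the separate, relaxed molecules of the two sides at ωB97M-V/def2-TZVP//B3LYP-D3(BJ)/def2-SVP in the gas phase lies 6.8 kcal/mol over the calculated value.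

We walk through the kinds of energy next. With the vibrations in their ground states, going from electronic energy to electronic energy with zero-point energy at B3LYP-D3(BJ)/def2-SVP in the gas phase moves the barrier, counted from the separated molecules, by 0.4 kcal/mol, which counts as about the same. One step on, going from electronic energy to enthalpy at B3LYP-D3(BJ)/def2-SVP in the gas phase moves the barrier, counted from the separated molecules, by 0.3 kcal/mol, which counts as about the same. Then comes the free energy: going from electronic energy to free energy (harmonic, 1 atm) at B3LYP-D3(BJ)/def2-SVP in the gas phase raises the barrier, counted from the separated molecules, by 12.9 kcal/mol. The treatment of low modes after Grimme gives each vibration an entropy between that of a harmonic oscillator and that of a free rotor, nearer the rotor the softer the vibration, while zero-point energy and enthalpy stay harmonic. With it, and with the standard state changed as well, we arrive at a barrier in free energy (low modes after Grimme, 1 M) above the separated molecules at ωB97M-V/def2-TZVP//B3LYP-D3(BJ)/def2-SVP in the gas phase that comes to 23.3 kcal/mol.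

Same geometries, other levels: on the geometries optimised at B3LYP-D3(BJ)/def2-SVP, the saddle point's and those of the minima on both sides, the barrier in electronic energy above the separated molecules in the gas phase comes to 7.0 kcal/mol at B3LYP-D3(BJ)/def2-SVP, 3.7 kcal/mol at B3LYP-D3(BJ)/6-31G(d), 10.7 kcal/mol at M06-2X/6-31G(d), 10.3 kcal/mol at PBE0-D3(BJ)/def2-TZVP and 12.2 kcal/mol at ωB97M-V/def2-TZVP. Finally we wrap a continuum around the molecules, and going from the gas phase to the SMD (solvation model based on density) continuum model of acetonitrile at B3LYP-D3(BJ)/def2-SVP, in electronic energy, raises the barrier, counted from the separated molecules, by 1.3 kcal/mol. For the other solvent, going from the gas phase to the SMD (solvation model based on density) continuum model of toluene at B3LYP-D3(BJ)/def2-SVP, in electronic energy, raises the barrier, counted from the separated molecules, by 1.5 kcal/mol.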